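`C[C@:6](N)([C:9](=O)O)[NH:7][NH2:8]`

How far apart do two kinds of calculation put the barrier of this step, and what do I allow for on a next step of its class?

Good question, and the answer starts with the groups around C6, N7, N8 and C9 in the reaction as drawn: `C[C@:6](N)([C:9](=O)O)[NH:7][NH2:8]>>[H]/[N:7]=[C:6](/C)N.O=[C:9](O)[NH2:8]`. A class means here the same pattern of bonds that form, break or change their order, between the same elements; its members are steps of two public data sets, computed anew.

Take the reactant slowly. C6 is a stereocentre with four different groups on it: a methyl group, an amino group, the carboxyl carbon C9 and the nitrogen N7. C9 bears a carbonyl oxygen and a hydroxyl group. N7 carries one hydrogen and is joined by a single bond to N8, the end nitrogen, which carries two hydrogens. So one carbon holds a carboxyl group and a two-nitrogen chain side by side, and the chain's end is two bonds away from C6.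

Now the changes. One molecule goes in and two come out. Two bonds break, C6-C9 and N7-N8. One bond forms, C9-N8. C6-N7 rises to a double bond. No hydrogen changes its atom, and the methyl group and the amino group on C6 stay where they are. At the saddle point of this step the reacting atoms C6, N7, N8 and C9 form a ring of four atoms.

What is new in the products is this: C6 now has a double bond to N7 in `[H]/N=C(/C)N`, and it is a stereocentre no more. C9 now bears the amino group made from N8 in `NC(=O)O`.

On geometries from B3LYP-D3(BJ)/def2-SVP throughout: electronic energies in the gas phase, with barriers from the minimum at the reactant end of the path. -1.6 kcal/mol: by so much this step's barrier moves from M06-2X/def2-TZVP, 72.9 kcal/mol, to ωB97M-V/def2-TZVP, 71.3 kcal/mol. Eight of ten of the 48 steps of its class computed alike show a move between -1.9 kcal/mol and 0.0 kcal/mol, with a median of -1.0 kcal/mol: this step lies inside that span. In eight of ten or more of these steps the class's median, added to the barrier at M06-2X/def2-TZVP, gave the barrier at ωB97M-V/def2-TZVP to within 1.0 kcal/mol: on a next step of the class computed alike allow for that much. This step's own sum, 71.9 kcal/mol, misses its barrier at ωB97M-V/def2-TZVP by 0.6 kcal/mol: within the allowance; with nothing added the two barriers lie 1.6 kcal/mol apart; this step is one of the 48 steps counted.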